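Two methyl groups, a pyridine ring and two carbonyl groups sit on the reacting atoms in this reaction: `C[C:1]1=[C:4](c2ccccn2)[N:2](C)[C:3](=[O:5])[C:6]1=O>>C[C:1](/[C:4](c1ccccn1)=[N:2]/C)=[C:6]=O.[C-:3]#[O+:5]`. As drawn, from left to right, this step is a loss of carbon monoxide from a pyrrole-2,3-dione to an imidoylketene.

The reactant, `C[C:1]1=[C:4](c2ccccn2)[N:2](C)[C:3](=[O:5])[C:6]1=O`, has a five-membered ring of four carbons and one nitrogen. Going round it, C1 carries a methyl group and is double-bonded to C4. C4 carries the pyridine ring, attached through the carbon next to the pyridine nitrogen, and is bonded to N2. N2 carries the other methyl group and is bonded to C3. C3 is a carbonyl carbon, double-bonded to O5, and is bonded to C6. C6 is the second carbonyl carbon, with its own oxygen, and is bonded back to C1. C3 and C6 are neighbouring carbonyl carbons, and C3 sits between the ring nitrogen and C6. The pyridine nitrogen carries no label, and none of its bonds changes on the drawing.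

Two bonds break, N2-C3 and C3-C6, and both belong to C3. These two breaks take C3 and O5 out of the ring as `[C-:3]#[O+:5]`, in which C3-O5 rises to a triple bond. What remains of the ring opens into a chain, `C/[N:2]=[C:4](/[C:1](C)=[C:6]=O)c1ccccn1`. In it N2-C4 rises to a double bond, and N2, still bearing its methyl group, is now an imine nitrogen. C1-C4 drops to a single bond, and C6-C1 rises to a double bond: C6 now bears its oxygen and C1 in a ketene unit, and C1 bears the methyl group, C4 and C6. C4 keeps the pyridine ring.

Geometries from B3LYP-D3(BJ)/def2-SVP; on them electronic energies in the gas phase, barriers from the reactant at its lowest located minimum. From B3LYP-D3(BJ)/def2-SVP to ωB97M-V/def2-TZVP this step's barrier goes from 52.2 kcal/mol to 48.6 kcal/mol: by -3.6 kcal/mol. Among the 125 steps of its class computed alike the median move is -2.7 kcal/mol; between -3.6 kcal/mol and -1.7 kcal/mol lie eight of ten: this step lies at the lower edge of that span. In eight of ten or more of these steps the class's median, added to the barrier at B3LYP-D3(BJ)/def2-SVP, gave the barrier at ωB97M-V/def2-TZVP to within 1.0 kcal/mol: on a next step of the class computed alike allow for that much. On this step itself 52.2 kcal/mol with the median added gives 49.5 kcal/mol, 0.9 kcal/mol from the 48.6 kcal/mol at ωB97M-V/def2-TZVP: within that allowance; taken as it is, the barrier at B3LYP-D3(BJ)/def2-SVP misses that at ωB97M-V/def2-TZVP by 3.6 kcal/mol; this step is one of the 125 steps counted.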